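I start with the groups around the reacting atoms in this drawing: `C/[N:7]=[C:8](\C)[O:6][c:2]1ccc(-c2ccco2)cc1>>C[N:7]([C:8](C)=[O:6])[c:2]1ccc(-c2ccco2)cc1`. As drawn, from left to right, this step is a Chapman rearrangement. The left-hand molecule is an aryl imidate. C2 is a carbon of a benzene ring, and it carries O6. O6 links that ring to C8, which bears a methyl group and a double bond to N7. N7 bears a methyl group of its own and has no hydrogen. The two ring carbons next to C2 each carry a hydrogen, so neither position beside the reacting carbon holds a substituent. The ring carbon opposite C2 holds a furan ring, attached through the furan carbon next to the furan oxygen. The right-hand molecule is an amide of acetic acid. Its nitrogen, N7, is bonded to three carbons: C2 of the benzene ring, C8 and the methyl carbon. C8 is now the carbonyl carbon, with a methyl group on it and O6 as the carbonyl oxygen, and O6 has C8 as its one partner. The new bond on the product side is C2-N7, joining the ring carbon to the nitrogen. C2-O6 is gone, and C2 passes from O6 to N7. O6-C8 rises to a double bond. C8-N7 drops to a single bond. By reaction energy is meant the difference between the reactant and the product, each at its lowest located minimum; the geometries come from B3LYP-D3(BJ)/def2-SVP and stay the same at both levels; all energies are electronic energies in the gas phase. This step's reaction energy reads -19.1 kcal/mol at B3LYP/def2-SVP and -21.3 kcal/mol at B3LYP-D3(BJ)/def2-SVP, a shift of -2.2 kcal/mol. In this class, with 151 steps counted, the shift has a median of -2.4 kcal/mol, eight of ten from -3.4 kcal/mol to -1.7 kcal/mol; this step is among those counted and lies inside that span. With a further step of this class in hand, the class's rule gives its reaction energy at B3LYP-D3(BJ)/def2-SVP as the one at B3LYP/def2-SVP less 2.4 kcal/mol; the margin is 1.0 kcal/mol, as far as that span reaches from the median; the margin is on the shift between the two levels alone, not on how accurate either level is. On this step: -19.1 kcal/mol less 2.4 kcal/mol gives -21.5 kcal/mol; the calculation at B3LYP-D3(BJ)/def2-SVP has -21.3 kcal/mol; the difference, 0.2 kcal/mol, is inside the margin.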